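`CCS/[CH:9]=[CH:1]/[CH:6]=[CH2:5].O=C[CH:4]=[CH2:2]`

Notes to self, cycloaddition of the thioether diene with acrolein. The ring in which the bonds change runs C9, C1, C6, C5, C2, C4 and back to C9: at the saddle point the reacting atoms form a ring of six atoms, with the approach endo and the aldehyde carbonyl group s-cis to the C2-C4 double bond.

The whole step with labels is `CCS/[CH:9]=[CH:1]/[CH:6]=[CH2:5].O=C[CH:4]=[CH2:2]>>CCS[C@@H:9]1[CH:1]=[CH:6][CH2:5][CH2:2][C@@H:4]1C=O`. The diene is `CCS/[CH:9]=[CH:1]/[CH:6]=[CH2:5]`, and the ethylthio group hangs on C9, one end of its four-carbon chain. The other end, C5, is a plain methylene. The partner is `O=C[CH:4]=[CH2:2]`, with the aldehyde group on C4 and a methylene end at C2.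

Reading the drawn structures: two bonds form. C5-C2 is a new bond between the two methylene ends. C9-C4 is a new bond between the two substituted carbons, so in `CCS[C@@H:9]1[CH:1]=[CH:6][CH2:5][CH2:2][C@@H:4]1C=O` the sulfur group and the aldehyde group sit on neighbouring ring carbons. Inside the diene, C5-C6 drops to a single bond and C1-C9 drops to a single bond, while C6-C1 rises to a double bond. In the partner, C2-C4 drops to a single bond. That is all the bookkeeping; nothing breaks outright.

Geometry: the saddle point and the minima on both sides were optimised at B3LYP-D3(BJ)/def2-SVP in the gas phase. Every other level below is a single point on those structures.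

Questions I want answered for later. How high is the barrier at the level of the geometries? What does each of the other three levels give for it? What is the reaction energy at each of them? And what is the shift of each barrier against the geometry's own level?

Convention for the energies: what follows is electronic energy at B3LYP-D3(BJ)/def2-SVP in the gas phase wherever nothing else is named, with each barrier counted from the separated molecules.

Barriers, all four side by side: keeping the structures of the saddle point and of the minima on both sides as B3LYP-D3(BJ)/def2-SVP gave them, the barrier in electronic energy above the separated molecules in the gas phase is 5.0 kcal/mol at B3LYP-D3(BJ)/def2-SVP, 9.7 kcal/mol at B3LYP-D3(BJ)/def2-TZVP, 7.1 kcal/mol at PBE0-D3(BJ)/def2-TZVP and 11.9 kcal/mol at ωB97X-D/6-311+G(d,p).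

Reaction energies in the same order of levels. The level of the geometries yields a reaction energy in electronic energy between the separate, relaxed molecules of the two sides at B3LYP-D3(BJ)/def2-SVP in the gas phase that comes to -42.2 kcal/mol. Next comes a reaction energy in electronic energy between the separate, relaxed molecules of the two sides at B3LYP-D3(BJ)/def2-TZVP//B3LYP-D3(BJ)/def2-SVP in the gas phase that comes to -32.8 kcal/mol. Then there is a reaction energy in electronic energy between the separate, relaxed molecules of the two sides at PBE0-D3(BJ)/def2-TZVP//B3LYP-D3(BJ)/def2-SVP in the gas phase that comes to -44.1 kcal/mol. The fourth entry is a reaction energy in electronic energy between the separate, relaxed molecules of the two sides at ωB97X-D/6-311+G(d,p)//B3LYP-D3(BJ)/def2-SVP in the gas phase that comes to -43.3 kcal/mol.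

Now the shifts of the barrier, same order again. Going from B3LYP-D3(BJ)/def2-SVP to B3LYP-D3(BJ)/def2-TZVP//B3LYP-D3(BJ)/def2-SVP, in electronic energy in the gas phase, raises the barrier, counted from the separated molecules, by 4.7 kcal/mol. Going from B3LYP-D3(BJ)/def2-SVP to PBE0-D3(BJ)/def2-TZVP//B3LYP-D3(BJ)/def2-SVP, in electronic energy in the gas phase, raises the barrier, counted from the separated molecules, by 2.2 kcal/mol. Going from B3LYP-D3(BJ)/def2-SVP to ωB97X-D/6-311+G(d,p)//B3LYP-D3(BJ)/def2-SVP, in electronic energy in the gas phase, raises the barrier, counted from the separated molecules, by 6.9 kcal/mol.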